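The ketone `C[C@H:6]1[C:2](=[O:5])[CH2:1][CH:9]=[C:7]1c1cccc(C#N)c1` holds its carbonyl carbon C2 in a five-membered ring. On one side C2 is bonded to C6, which carries a methyl group and a hydrogen; on the other it is bonded to C1, a methylene carbon. C6 is bonded to C7, which carries a phenyl ring with a cyano group in the meta position, and C7 is joined by the ring's double bond to C9, which closes the ring at C1. The step as drawn is `C[C@H:6]1[C:2](=[O:5])[CH2:1][CH:9]=[C:7]1c1cccc(C#N)c1>>C/[CH:6]=[C:7](\c1cccc(C#N)c1)[CH:9]=[CH2:1].[C-:2]#[O+:5]`. As drawn, from left to right, this step is a cheletropic loss of carbon monoxide from a cyclic ketone to a diene. Read from the two sides, C6-C2 and C1-C2 both break, and C2 leaves with O5 as carbon monoxide. C6-C7 rises to a double bond, C9-C1 rises to a double bond, C2-O5 rises to a triple bond, and C7-C9 drops to a single bond.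

How high does the calculation place the saddle point of this step, and how far does that number differ from level to level? The saddle point and the minima on both sides were optimised at B3LYP-D3(BJ)/def2-SVP in gas phase; every other level here is a single point on those geometries. Unless something else is named, an energy here is an electronic energy at B3LYP-D3(BJ)/def2-SVP in the gas phase, and a barrier is counted from the reactant at its lowest located minimum.

The shifts come ahead of the barriers themselves, level by level. The first of the other levels changes the basis set and leaves out the dispersion term. Set against B3LYP-D3(BJ)/def2-SVP, B3LYP/6-31G(d)//B3LYP-D3(BJ)/def2-SVP moves the barrier, counted from the reactant at its lowest located minimum, by 0.8 kcal/mol, which counts as about the same, both in electronic energy in the gas phase. The next keeps the dispersion term and changes the basis set alone. Set against B3LYP-D3(BJ)/def2-SVP, B3LYP-D3(BJ)/def2-TZVP//B3LYP-D3(BJ)/def2-SVP lowers the barrier, counted from the reactant at its lowest located minimum, by 3.9 kcal/mol, both in electronic energy in the gas phase. Two further levels use other functionals with that same basis set. Set against B3LYP-D3(BJ)/def2-SVP, M06-2X/def2-TZVP//B3LYP-D3(BJ)/def2-SVP moves the barrier, counted from the reactant at its lowest located minimum, by 0.2 kcal/mol, which counts as about the same, both in electronic energy in the gas phase. For the last of the four, set against B3LYP-D3(BJ)/def2-SVP, PBE0-D3(BJ)/def2-TZVP//B3LYP-D3(BJ)/def2-SVP raises the barrier, counted from the reactant at its lowest located minimum, by 3.0 kcal/mol, both in electronic energy in the gas phase. The barriers themselves now stand in the same order of levels. On the geometries optimised at B3LYP-D3(BJ)/def2-SVP, the saddle point's and those of the minima on both sides, the barrier in electronic energy above the reactant at its lowest located minimum in the gas phase comes to 53.3 kcal/mol at B3LYP-D3(BJ)/def2-SVP, 52.5 kcal/mol at B3LYP/6-31G(d), 49.4 kcal/mol at B3LYP-D3(BJ)/def2-TZVP, 53.1 kcal/mol at M06-2X/def2-TZVP and 56.3 kcal/mol at PBE0-D3(BJ)/def2-TZVP.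

How high do the separate products lie above the reactant? For the step as drawn, the calculation gives a 30.0 kcal/mol reaction energy in electronic energy between the separate, relaxed molecules of the two sides at B3LYP-D3(BJ)/def2-SVP in the gas phase. The same two sides have a 26.2 kcal/mol reaction energy in electronic energy between the separate, relaxed molecules of the two sides at B3LYP/6-31G(d)//B3LYP-D3(BJ)/def2-SVP in the gas phase and a 23.1 kcal/mol reaction energy in electronic energy between the separate, relaxed molecules of the two sides at B3LYP-D3(BJ)/def2-TZVP//B3LYP-D3(BJ)/def2-SVP in the gas phase. The two remaining levels give a 23.6 kcal/mol reaction energy in electronic energy between the separate, relaxed molecules of the two sides at M06-2X/def2-TZVP//B3LYP-D3(BJ)/def2-SVP in the gas phase and a 34.3 kcal/mol reaction energy in electronic energy between the separate, relaxed molecules of the two sides at PBE0-D3(BJ)/def2-TZVP//B3LYP-D3(BJ)/def2-SVP in the gas phase.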